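Which bonds have to be made and broken in `C[C:9]([C-:5](C#N)[N+:8](c1ccc(Cl)cc1)=[CH2:6])=[O:4]>>C[C:9]1=[C:5](C#N)[N:8](c2ccc(Cl)cc2)[CH2:6][O:4]1`? C6-O4 is the one new bond, and nothing breaks outright in the drawing. That alone leaves the change undescribed. N8-C6 drops to a single bond, C9-O4 drops to a single bond, and C5-C9 rises to a double bond. The formal charges on N8 and C5 disappear. The product holds a five-membered ring. The cyano group stays on C5, the chlorophenyl group on N8 and the methyl group on C9. The step drawn here, read from left to right, is a ring closure of an acyl azomethine ylide to a 4-oxazoline.

Before any figure for this closure can be trusted, four things need to be known. How high is the saddle point? From which starting point is that height counted? How much of the figure belongs to the method chosen? And where does the step end?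

An energy needs its terms stated: unless the sentence names something else, read every energy as electronic energy at ωB97M-V/def2-TZVP on geometries from B3LYP-D3(BJ)/def2-SVP in the gas phase and every barrier as measured from the reactant at its lowest located minimum. Closing C6-O4 takes, in the calculation, a 4.7 kcal/mol barrier at ωB97M-V/def2-TZVP//B3LYP-D3(BJ)/def2-SVP in the gas phase, in electronic energy, above the reactant at its lowest located minimum.

A single molecule reacts here, so separated partners play no part in the count. The path itself supplies a second zero, however: its own reactant end. From there the climb comes to a 4.7 kcal/mol barrier at ωB97M-V/def2-TZVP//B3LYP-D3(BJ)/def2-SVP in the gas phase, in electronic energy, above the minimum at the reactant end of the path.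

Now the method. Keep the geometries as they are and change the energy evaluation alone: what happens to the height? The barrier in electronic energy above the reactant at its lowest located minimum in the gas phase, always with the saddle point and the minima on both sides as optimised at B3LYP-D3(BJ)/def2-SVP, comes to 6.0 kcal/mol at B3LYP-D3(BJ)/def2-SVP, 5.0 kcal/mol at B3LYP/6-31G(d), 5.7 kcal/mol at ωB97X-D/6-311+G(d,p), 5.7 kcal/mol at ωB97X-D/def2-SVP and 4.7 kcal/mol at ωB97M-V/def2-TZVP.

Each alternative can also be held against the level that supplied the geometries, one at a time. Take the first pairing: in electronic energy in the gas phase, the change from B3LYP-D3(BJ)/def2-SVP to B3LYP/6-31G(d)//B3LYP-D3(BJ)/def2-SVP moves the barrier, counted from the reactant at its lowest located minimum, by 1.0 kcal/mol: the two values count as about the same. A second pairing: in electronic energy in the gas phase, the change from B3LYP-D3(BJ)/def2-SVP to ωB97X-D/6-311+G(d,p)//B3LYP-D3(BJ)/def2-SVP moves the barrier, counted from the reactant at its lowest located minimum, by 0.3 kcal/mol: the two values count as about the same. A third pairing closes the check: in electronic energy in the gas phase, the change from B3LYP-D3(BJ)/def2-SVP to ωB97X-D/def2-SVP//B3LYP-D3(BJ)/def2-SVP moves the barrier, counted from the reactant at its lowest located minimum, by 0.3 kcal/mol: the two values count as about the same.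

That leaves the last question, where the step leads once the ring has closed. The closure shows a -8.6 kcal/mol reaction energy at B3LYP-D3(BJ)/def2-SVP in the gas phase, in electronic energy, between the minima at the two ends of the path. It also shows a -13.4 kcal/mol reaction energy at ωB97M-V/def2-TZVP//B3LYP-D3(BJ)/def2-SVP in the gas phase, in electronic energy, between the minima at the two ends of the path.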